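The forecaster in this case could see the structures and the bonds that change, and it could see no number of the calculation: no energy, no length, no charge. The reaction as drawn is `C(c1n(C)c(/C=C/C(c2ccc(OC)cc2)=O)[c:4]([Cl:3])n1)CCC.[n-:6]1cccc1>>C(/c1n(C)c(n[c:4]1-[n:6]1cccc1)CCCC)=C\C(c1ccc(cc1)OC)=O.[Cl-:3]`. The substrate `C(c1n[c:4]([Cl:3])c(n1C)/C=C/C(=O)c1ccc(cc1)OC)CCC` is built on a five-membered ring with two nitrogens. A butyl group stands on the ring carbon between those nitrogens, and a methyl group stands on one of them. Chlorine is bonded to C4, and the ring carbon next to C4 carries a side chain with a carbon-carbon double bond and a methoxyphenyl ketone. The pyrrolide `c1ccc[n-:6]1` is a second five-membered ring, with its negative charge on N6. Between the two sides, C4-N6 forms and C4-Cl3 breaks. The step is an attack by an anion on a halogen-bearing aromatic carbon.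

The forecaster reasoned that the ring alone would resist attack. It thought the neighbouring ring nitrogen would help a little. It argued that the main activation should come from the side chain, with charge reaching the ketone oxygen. The forecaster judged the pyrrolide a fairly weak nucleophile. The forecaster concluded that this nucleophile would meet a real barrier. At the top of that barrier, the forecaster pictured a structure with a pyramidal C4. It expected C4-N6 to remain clearly longer than a normal single bond. It expected C4-Cl3 to be moderately stretched, since charge should gather in the ring and chloride should begin to depart.

OrbMol v2 (a neural network potential) yielded energies and geometries. The measure is gas-phase electronic energy, from the complex of the two partners, except where stated. For the climb from the two partners, the calculation arrives at a 22.2 kcal/mol barrier. The blind forecast of 19.0 kcal/mol for the barrier lies 3.2 kcal/mol under the calculated value. The step as a whole carries a -32.5 kcal/mol reaction energy from the first minimum to the last, where the products remain together as one complex. The path was followed from one initial conformer.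

The geometry of the saddle point comes next, and with it the description of its bonds. Charges and Wiberg bond orders were taken from GFN2-xTB. The bond to the pyrrolide nitrogen appears with C4-N6 measuring 2.00 Å in the transition state. The forecast of 1.85 Å for C4-N6 is 0.15 Å shorter than the calculated value. The same structure carries a C4-N6 bond order of 0.38, and the product side shows C4-N6 measuring 1.42 Å in the path's last minimum. For the bond to chlorine, the saddle point has a C4-Cl3 bond order of 0.95 at the saddle point. The two lengths of this bond are C4-Cl3 at 1.72 Å at the path's start and C4-Cl3 at 1.74 Å at the saddle point. The guess of 2.00 Å for C4-Cl3 is 0.26 Å longer than the calculated value. The potential imitates ωB97M-V in def2-TZVPD. A fit to DFT on related steps lowered the energy of the saddle point by three tenths of a kcal/mol.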